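`C[N:1]([C:4](c1ccccc1Cl)=[O:2])[SiH:7](C)C>>C/[N:1]=[C:4](\c1ccccc1Cl)[O:2][SiH:7](C)C`

`C[N:1]([C:4](C(F)F)=[O:2])[SiH:7](C)C>>C/[N:1]=[C:4](\C(F)F)[O:2][SiH:7](C)C`

The two reactions drawn here belong to one class: read from left to right, each is a 1,3-shift of a silyl group from nitrogen to oxygen.

In the 2-chlorophenyl member and the difluoromethyl member alike, the reacting core is the same: nitrogen N1 carries a methyl group and a dimethylsilyl group, whose silicon Si7 also bears one hydrogen, and N1 is joined to the carbonyl carbon C4, which is double-bonded to oxygen O2. Each reactant is a tertiary amide with silicon on its nitrogen. In both reactions Si7-O2 forms and Si7-N1 breaks. As drawn, N1-C4 rises to a double bond and C4-O2 drops to a single bond. The one group that is changed is the substituent on C4. In the 2-chlorophenyl member it is a benzene ring with chlorine on the ring carbon adjacent to the one bonded to C4; in the difluoromethyl member it is a carbon bearing two fluorines and one hydrogen. The bond from C4 to this group neither forms nor breaks; the group stands on the carbon adjacent to both N1 and O2, the two atoms where a bond to Si7 is lost and gained. Each product keeps the methyl group on N1 and the varied group on C4, and has the dimethylsilyl group on O2: a silyl imidate with N1 double-bonded to C4.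

For either member a barrier is the height above the reactant at its lowest located minimum; which barrier is the lower is said only for gaps over 1.0 kcal/mol; every barrier below is computed at B3LYP-D3(BJ)/def2-SVP in the gas phase; both kinds of energy are computed on one set of geometries, optimised at B3LYP-D3(BJ)/def2-SVP, with the harmonic frequencies from there; 298.15 K and 1 atm, ideal gas, are the conditions of the free energies.

In electronic energy one finds a barrier of 16.0 kcal/mol for the 2-chlorophenyl member and of 18.4 kcal/mol for the difluoromethyl member: the two lie 2.4 kcal/mol apart, and the 2-chlorophenyl member has the lower barrier.

The 2-chlorophenyl member's barrier stands at 16.1 kcal/mol and the difluoromethyl member's at 17.2 kcal/mol in free energy; between the two lies a gap of 1.1 kcal/mol, the 2-chlorophenyl member being the lower.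

The barriers move by +0.1 kcal/mol for the 2-chlorophenyl member and by -1.2 kcal/mol for the difluoromethyl member between electronic energy and free energy; the gap, the difluoromethyl member's barrier less the 2-chlorophenyl member's, goes from +2.4 kcal/mol to +1.1 kcal/mol: a move of 1.3 kcal/mol.

Taking the counted pairs of the class together, 236 pairs of 163 reactions, 0.6 kcal/mol is the median size of a barrier's move and 0.5 kcal/mol that of a gap's; eight of ten gaps move by 1.2 kcal/mol or less; of the 158 pairs whose gap is called in electronic energy, the order in free energy is the same in 127, the reverse in 2 and too close to call in 29; this pair is one of those counted.

Where a further pair of the class comes in, the gap in electronic energy stands for the gap in free energy, give or take 1.2 kcal/mol in eight cases of ten; the barriers themselves move somewhat further: 0.6 kcal/mol in the median against 0.5 kcal/mol, less than twice as far; how true the harmonic treatment is lies outside these numbers.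

The gap of this pair moves by 1.3 kcal/mol, which lies beyond the 1.2 kcal/mol that covers eight cases of ten; the 2-chlorophenyl member has the lower barrier in electronic energy and in free energy alike: the order holds.

How often such an estimate holds was counted on some computed cases of the class; for further cases it may hold less often.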